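How far along its path does the saddle point of this step lie, and does the step go with others of its class?

Start with what the drawing carries at its reacting atoms: `CC(=O)c1ccc(-[c:2]2[n:4][s:1][c:7](=O)[o:9]2)o1>>CC(=O)c1ccc([C:2]#[N+:4][S-:1])o1.O=[C:7]=[O:9]`. C2 bears a furan ring, joined through a ring carbon next to the furan oxygen. The other carbon next to that furan oxygen carries an acetyl group. C7 bears a carbonyl oxygen, which has no label. S1, N4 and O9 carry no substituent at all: each is bonded only to its neighbours in the reacting ring.

As drawn, from left to right, this step is a loss of carbon dioxide from a 1,3,4-oxathiazol-2-one to a nitrile sulfide.

Now take the molecules one at a time. The reactant, `CC(=O)c1ccc(-[c:2]2[n:4][s:1][c:7](=O)[o:9]2)o1`, holds two five-membered rings, the furan and the heterocycle with the carbonyl group. Walk round the heterocycle: C2 is bonded to N4, N4 to S1, S1 to C7, C7 to O9, and O9 back to C2.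

In this step C2-O9 breaks and S1-C7 breaks. No new bond joins atoms that were apart in the reactant. Cutting the heterocycle at these two places gives two fragments, so one molecule goes in and two come out.

One fragment holds C7, O9 and the carbonyl oxygen. It leaves as carbon dioxide, `O=[C:7]=[O:9]`, and C7-O9 rises to a double bond. C7 now has O9 and the carbonyl oxygen as its only neighbours.

The other fragment holds C2, N4 and S1, and it stays attached to the furan. This is the nitrile sulfide, `CC(=O)c1ccc([C:2]#[N+:4][S-:1])o1`. C2 has the furan carbon and N4 as its neighbours, and the two atoms C2 and N4 are drawn with a triple bond between them. N4 keeps both of its neighbours, C2 and S1, while S1 is left with N4 alone.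

The nitrile sulfide is drawn with a positive formal charge on N4 and a negative one on S1, and it is neutral overall. The reactant and carbon dioxide are drawn with no formal charges. The furan ring and its acetyl group are drawn alike on both sides of the arrow.

A bond's progress is the share made of its change in Wiberg bond order from end to end of the path; the energies, electronic, in the gas phase, at B3LYP-D3(BJ)/def2-SVP, count from the minimum at the reactant end of the path. 35.8 kcal/mol up to the saddle point, +7.6 kcal/mol from end to end of the path. The saddle point has C2-O9 at 2.01 Å (bond order 0.29) and S1-C7 at 2.25 Å (bond order 0.49). On the mean the two breaking bonds have come 63% of their way at the saddle point; the 237 steps of its class computed alike show a median of 62%, eight of ten between 61% and 63%: this step lies at the upper edge of that span, within a point of its end. Cut in two at their median reaction energy, +8.3 kcal/mol, these steps stand so: the less uphill half has its saddle points at a median of 62%, the other half at 62%: within a point of each other: in this class the two halves do not part; this step is of the less uphill half. Three classes, computed alike and ordered by their median reaction energies, each with that median and, behind it, the median of how far the bonds have come at its saddle points: a 1,3-dipolar cycloaddition of a nitrile imine to a carbonyl group, 66 steps: -43.4 kcal/mol, 26%; a 1,3-dipolar cycloaddition of a nitrone to an imine, 72 steps: -11.8 kcal/mol, 44%; this step's class, 237 steps: +8.3 kcal/mol, 62%. In 100 of every 100 steps of this step's class the bond that stands in C2-O9's place is further along at the saddle point than the one in S1-C7's, in 0 the other way round; in 0 the two are level or no call can be made; in this step C2-O9 is the further along. A next step of this step's class has one point to allow for around the class's median: eight of ten or more of its steps keep within that. With the geometries unchanged, a better level, ωB97M-V/def2-TZVP, gives this step a barrier of 44.6 kcal/mol and a reaction energy of +18.2 kcal/mol. At ωB97M-V/def2-TZVP the median reaction energy for this step's class would be about +17 kcal/mol in place of +8.3 kcal/mol.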